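How high is the barrier when one aromatic ring swings past its neighbour? We turn to the whiteboard and put the two cases side by side. The first is `Nc1ncnc2n([CH2:9][c:3]3nc4c(cccc4[n:4][c:6]3-[c:7]3[cH:8]ccc[c:1]3[Cl:2])C)nc(C#N)c21`, compound P, and the second is `[c:14]1([cH:12]ccc[c:11]1Cl)-[c:16]1[n:17]([CH2:13]NC(=O)c2ccc(Cl)cc2)c2c(cccc2)[n:15]1`, compound Q.

We start with what the drawings share. Each carries a chlorine-bearing benzene ring joined by a single bond to a carbon of a fused ring system. Then we look for what separates them at the moving part. In compound P, C6 sits in a six-membered ring with two nitrogens, fused to a benzene ring that carries a methyl group. In compound Q, C16 sits in a five-membered ring with two nitrogens, fused to a plain benzene ring.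

In each the step is a rotation about the bond between two aromatic rings, through the flat form. We mark C7-C6 and C16-C14 in colour and take the drawings one at a time. OrbMol v2 (a neural network potential) provided both energies and geometries.

We begin with compound P and read outward from C7-C6. Of the four atoms beside the axis of compound P, C3 bears a methylene carbon, N4 is bare, C1 bears a chlorine and C8 bears a hydrogen. Going through the plane brings C1 of compound P past N4 and C8 past C3. We put the chalk on the chlorine first. On the edge where C1 of compound P faces N4, the closest contact at the top is Cl2···N4 at 2.80 Å. The chalk then crosses the ring. On the edge where C8 of compound P faces C3, the closest contact at the top is H8···H9 at 1.84 Å. At the top the twist of one ring against the other of compound P comes to 6°; it is about 70° at the outset and about 70° at the finish. We read the framework around the axis as well. The angle C7-C6-C3 of compound P reads 127° at the top, against 122° at the outset and 122° at the finish. C7-C6 of compound P is 1.49 Å at the outset, 1.50 Å at the top and 1.49 Å at the finish.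

Now we come to the energies. Counting starts at the first minimum, with gas-phase electronic energy. At the head of the board we write an 18.6 kcal/mol barrier for compound P. One starting conformer of each molecule was followed. The second minimum of compound P sits 1.7 kcal/mol above the first, which leaves a barrier of 16.9 kcal/mol for the way back of compound P.

Compound Q gets the same treatment, and we read outward from C16-C14. Next to the axis of compound Q, N15 is bare, N17 bears a methylene carbon, C12 bears a hydrogen and C11 bears a chlorine. At the top N17 of compound Q faces C12 and N15 faces C11. We follow the hydrogens on the methylene edge. Where N17 of compound Q passes C12, H13···H12 closes to 1.82 Å at the top. At the outset the angle between the two ring planes of compound Q is about 75°, at the top 3°, at the finish about 65°. Beside the first entry we write a barrier of 12.9 kcal/mol for compound Q. The second minimum of compound Q sits 1.5 kcal/mol above the first.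

We add a footnote on where these figures stand. The potential approximates ωB97M-V in def2-TZVPD. A second footnote goes beneath it. A single way over the top was computed per molecule, and others may exist.

Now we put the two entries side by side. At the axis the pairing of flanking groups reads the same in both drawings, and the ring size around C6 and C16 is what we point to. From compound Q to compound P the barrier goes up by 5.7 kcal/mol. Then we look back along each drawing: compound P hangs a fused ring system with a nitrile and an amino group from its methylene carbon, and compound Q hangs an amide ending in a chlorine-bearing benzene ring. These molecules differ in more than the groups next to the axis.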